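Which carbon of the double bond ends up bonded to oxygen when `N#C[C:7]#[N+:6][O-:4]` meets `COC(=O)[C:5](Cl)=[CH2:8]`?

Start with the chain of three atoms in the first molecule. C7 carries the cyano group and is triply bonded to N6, N6 bears a formal positive charge, and O4 at the end of the chain bears a formal negative charge. In the second molecule, C5 and C8 share the double bond. C5 carries the chlorine and the ester group, and C8 is a methylene end. The two ends of the chain can meet the two ends of the double bond in two ways, and each way closes a five-membered ring.

Which bonds does each way make? On the substituted carbon at carbon path, C7-C5 forms and O4-C8 forms: `N#C[C:7]#[N+:6][O-:4].COC(=O)[C:5](Cl)=[CH2:8]>>COC(=O)[C@@:5]1(Cl)[C:7](C#N)=[N:6][O:4][CH2:8]1`. On the substituted carbon at oxygen path, the pairs cross over, so that C7-C8 forms and O4-C5 forms: `N#C[C:7]#[N+:6][O-:4].COC(=O)[C:5](Cl)=[CH2:8]>>COC(=O)[C@:5]1(Cl)[O:4][N:6]=[C:7](C#N)[CH2:8]1`. In both, C5-C8 drops to a single bond and C7-N6 drops to a double bond, while the cyano group stays on C7 and the chlorine and the ester group stay on C5. Going round from O4 through N6 and C7, the ring of `COC(=O)[C@:5]1(Cl)[CH2:8][O:4][N:6]=[C:7]1C#N` meets C5 and then C8, and the ring of `COC(=O)[C@@:5]1(Cl)[CH2:8][C:7](C#N)=[N:6][O:4]1` meets C8 and then C5.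

Three questions remain open. How far has each new bond come at its transition state, how high does each transition state stand, and what tells the two apart?

Begin with the pairing of C7 with C5. The reacting atoms form a ring of five atoms on both paths. For the progress of the bonds, by bond order is meant the Wiberg bond order in the IAO basis, at B3LYP-D3(BJ)/def2-SVP. The optimised structure shows 2.23 Å for C7-C5 and 2.18 Å for O4-C8 at the transition state of the substituted carbon at carbon path. C7-C5 has made 28% of its change in bond order, and O4-C8 has made 31% of its change in bond order.

Now the crossed pairing, with C7 meeting C8 and O4 meeting C5. Here the saddle point has 2.15 Å for C7-C8 and 2.51 Å for O4-C5 at the transition state of the substituted carbon at oxygen path. C7-C8 has made 32% of its change in bond order, and O4-C5 has made 16% of its change in bond order.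

How high do these two structures stand above the starting molecules? What follows is electronic energy at ωB97M-V/def2-TZVP on geometries from B3LYP-D3(BJ)/def2-SVP in the gas phase wherever nothing else is named, with each barrier counted from the separated molecules. From the substituted carbon at oxygen path to the substituted carbon at carbon path the barrier in electronic energy above the separated molecules at ωB97M-V/def2-TZVP//B3LYP-D3(BJ)/def2-SVP in the gas phase goes up by 2.6 kcal/mol, from 11.7 kcal/mol to 14.3 kcal/mol. On the fork itself, the substituted carbon at oxygen path is favoured over the substituted carbon at carbon path, of the paths computed.

What sets the two transition states apart? One question is whether the two new bonds of a pairing are built evenly. At the transition state of the substituted carbon at carbon path, O4-C8 and C7-C5 are about equally far along. The crossed pairing comes next: at the transition state of the substituted carbon at oxygen path, O4-C5 is less advanced than C7-C8.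

Where does each saddle point stand on the road from the starting molecules to the ring? The transition state is early in both paths.

What of the two rings once they are closed? The reaction energy in electronic energy between the separate, relaxed molecules of the two sides at ωB97M-V/def2-TZVP//B3LYP-D3(BJ)/def2-SVP in the gas phase on the substituted carbon at carbon path, -46.7 kcal/mol, is higher than that on the substituted carbon at oxygen path, -50.7 kcal/mol.

One more question concerns the method: what do the two barriers come to at the level used for the geometries? The barrier in electronic energy above the separated molecules at B3LYP-D3(BJ)/def2-SVP in the gas phase on the substituted carbon at carbon path, 10.7 kcal/mol, is higher than that on the substituted carbon at oxygen path, 7.8 kcal/mol.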